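How high is the barrier in `COC(=O)[C:1]#[N+:8][N-:9]C.CN(C)C(=O)[C:7]#[CH:3]>>COC(=O)[c:1]1[n:8][n:9](C)[c:7](C(=O)N(C)C)[cH:3]1`, and what does its transition state look like?

From the structures alone, the forecaster reasoned that the nitrile imine would add across the triple bond of the alkyne and close a five-membered ring. The step drawn here, read from left to right, is a 1,3-dipolar cycloaddition of a nitrile imine to an alkyne. Partner A is `C[N-:9][N+:8]#[C:1]C(=O)OC`, which bears C1, N8 and N9, and partner B is `[CH:3]#[C:7]C(=O)N(C)C`, which bears C3 and C7.

Read the drawing atom by atom. C1 carries the ester group, N8 sits between C1 and N9, and N9 carries a methyl group. As drawn, N8 bears a positive formal charge and N9 a negative one. C7 carries the dimethylamide group and C3 a hydrogen. C1-C3 and N9-C7 are the two bonds that form. C1-N8 and C3-C7 are triple bonds in the partners and ring bonds in the product, whose five ring atoms are C1, N8, N9, C7 and C3.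

Now follow the forecaster through the two new bonds. The forecaster reasoned that C1 would carry the largest orbital coefficient and would be the more reactive end of the dipole. It thought that C3 would be open to approach, and that the amide group would leave that terminal carbon the most electron deficient through conjugation. So it expected C1-C3 to form ahead of N9-C7. The forecaster pictured C1-C3 as fairly advanced at the transition state. It expected N9-C7 to lag clearly, with the nitrogen end waiting for the carbon end and the amide group beside C7 slowing that closure somewhat.

For the height of the barrier, the forecaster judged both partners to be electron poor, the dipole by its ester group and the alkyne by its amide group. It reasoned that the frontier orbitals would then be no ideal match. It reasoned too that a nitrile imine should bend cheaply, and that the alkyne should be open at its reacting end. For the look of the transition state, the forecaster reasoned that a strongly exothermic ring closure would keep both forming bonds long at that point, so it expected an early transition state.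

Turning to the calculation, the level is ωB97M-V/def2-TZVP//B3LYP-D3(BJ)/def2-SVP in the gas phase and the energies are given in electronic energy, unless something else is named; a barrier is counted from the complex of the two partners. The climb comes out as a barrier of 10.0 kcal/mol in electronic energy above the complex of the two partners at ωB97M-V/def2-TZVP//B3LYP-D3(BJ)/def2-SVP in the gas phase. The blind forecast of 12.0 kcal/mol for the barrier in electronic energy above the complex of the two partners at ωB97M-V/def2-TZVP//B3LYP-D3(BJ)/def2-SVP in the gas phase came out 2.0 kcal/mol too high, which counts as a hit. Over the whole path the calculation has a reaction energy of -111.0 kcal/mol in electronic energy between the minima at the two ends of the path at ωB97M-V/def2-TZVP//B3LYP-D3(BJ)/def2-SVP in the gas phase.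

Back to the transition state and its two new bonds. The optimised structure has C1-C3 measuring 2.25 Å at the transition state; the forecast of 2.15 Å for C1-C3 came out 0.10 Å too short, which counts as a hit. On the nitrogen side it has N9-C7 measuring 2.59 Å. The forecast of 2.55 Å for N9-C7 came out 0.04 Å too short, which counts as a hit. For scale, the path ends with C1-C3 measuring 1.41 Å at the product end of the path and N9-C7 measuring 1.38 Å.

How far have the bonds come at that point? In what follows, by bond order is meant the Wiberg bond order in the IAO basis, at B3LYP-D3(BJ)/def2-SVP. The path has a single stage, and along the path N9-C7 lags behind C1-C3. The transition state has C1-C3 with a bond order of 0.24 at the transition state and N9-C7 with a bond order of 0.12. Of the bonds present in the partners, it has N8-N9 with a bond order of 1.56, C1-N8 with a bond order of 2.00 and C3-C7 with a bond order of 2.61. C1-C3 has made 18% of its change in bond order, and N9-C7 has made 10% of its change in bond order. The two forming bonds have made 14% of their change in bond order on average. The blind forecast that the transition state would be early holds: this is an early transition state.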